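`C[C:7]#[N+:1][CH-:9][C:4](F)=[CH2:5]>>C[C:7]1=[N:1][CH:9]=[C:4](F)[CH2:5]1`

`C[Si](C)(C)[C:4](=[CH2:5])[CH-:9][N+:1]#[C:7]C>>C[Si](C)(C)[C:4]1=[CH:9][N:1]=[C:7](C)[CH2:5]1`

As drawn, from left to right, either reaction is a 1,5-electrocyclisation of a C-vinyl nitrile ylide.

Same in the fluoro member and the trimethylsilyl member: the five-atom chain C7, N1, C9, C4, C5. C7 carries a methyl group and is triple-bonded to N1, which has the formal positive charge. N1 is bonded to C9, which carries one hydrogen and the formal negative charge. C9 is single-bonded to C4, and C4 is double-bonded to C5, a methylene end.

Bond changes, the same for both: C7-C5 forms and closes the chain into a ring. It is the one new bond, and nothing breaks as drawn. C4-C5 drops to a single bond, C9-C4 rises to a double bond, and C7-N1 goes from triple to double. The formal charges on N1 and C9 are gone in the drawn products.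

The changed group sits on C4: a fluorine atom in the fluoro member, a trimethylsilyl group bonded through silicon in the trimethylsilyl member. C4 gets no new bond partner; it is next to C5, one end of the new bond.

Each product is a neutral five-membered ring with one nitrogen. In it, C7 carries the methyl group and is double-bonded to N1, C9 is double-bonded to C4, and C5 is the methylene between C4 and C7.

Electronic energy and the gas phase hold for every barrier here; both levels are asked on one set of geometries, optimised at B3LYP-D3(BJ)/def2-SVP; both members' barriers are counted from the reactant at its lowest located minimum; two barriers that lie 1.0 kcal/mol or less apart count as too close to call. The barriers at B3LYP-D3(BJ)/def2-SVP are 15.2 kcal/mol for the fluoro member and 13.4 kcal/mol for the trimethylsilyl member; the trimethylsilyl member's is the lower by 1.8 kcal/mol. The fluoro member's barrier stands at 12.0 kcal/mol and the trimethylsilyl member's at 10.2 kcal/mol at ωB97M-V/def2-TZVP: the trimethylsilyl member has the lower one, by 1.8 kcal/mol. With the change of level the fluoro member's barrier moves by -3.2 kcal/mol and the trimethylsilyl member's by -3.2 kcal/mol: taken as the trimethylsilyl member's barrier less the fluoro member's, the gap is -1.8 kcal/mol before the change and after, no move to the tenth. Taking the counted pairs of the class together, 112 pairs of 98 reactions, a barrier's move has a median size of 2.3 kcal/mol, a gap's move one of 0.4 kcal/mol, and eight of ten gaps move by no more than 0.8 kcal/mol; 57 of the pairs have a gap that is called at B3LYP-D3(BJ)/def2-SVP: at ωB97M-V/def2-TZVP the order is kept in 44 of these, turned round in none and too close to call in 13; the count holds this pair too. For a further pair of this class, what the gap is at B3LYP-D3(BJ)/def2-SVP serves as the estimate at ωB97M-V/def2-TZVP, and 0.8 kcal/mol is what eight of ten keep within; a barrier by itself moves by 2.3 kcal/mol in the median, at least twice as far as a gap (0.4 kcal/mol); how true either level is lies outside these numbers. Worked on this pair: a move of 0.0 kcal/mol, within the 0.8 kcal/mol that eight of ten keep; the trimethylsilyl member has the lower barrier at B3LYP-D3(BJ)/def2-SVP and at ωB97M-V/def2-TZVP alike: the order holds.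

How often such an estimate holds was counted on some computed cases of the class; for further cases it may hold less often.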